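`C/[N:7]=[N+:3](\C)[N-:5]C(=O)C(F)(F)F.CO/[CH:4]=[CH:8]/C`

As drawn, one molecule is a chain of three nitrogens. N3 in the middle carries a methyl group and the formal positive charge, N7 carries a methyl group, and N5 carries the formal negative charge and the trifluoroacetyl group. On the alkene, C4 bears the methoxy group and C8 bears a methyl group. The step as a whole reads `C/[N:7]=[N+:3](\C)[N-:5]C(=O)C(F)(F)F.CO/[CH:4]=[CH:8]/C>>CO[C@H:4]1[N:5](C(=O)C(F)(F)F)[N:3](C)[N:7](C)[C@@H:8]1C`. The step drawn here, read from left to right, is a 1,3-dipolar cycloaddition of an azimine to an alkene. Bonds N7-C8 and N5-C4 form, and the transition state is exo, with the reacting atoms in a ring of five atoms. Endo and exo go by the alkene's methyl group here, and not by its ether group.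

The forecaster reasoned that the trifluoroacetyl group would drain density from N5 and lower the empty orbital of the dipole. It reasoned that the methoxy group would raise the filled orbital of the alkene. With that pairing, the barrier should lie below that of a generic unactivated cycloaddition. The forecaster judged the exchange of two pi bonds for two single bonds between nitrogen and carbon to be strongly favourable. It expected lost delocalization in the dipole and lone-pair repulsions in the saturated ring to offset part of that gain. It also regarded azimines as high-energy dipoles and expected the net reaction to run downhill.

Energies are given in electronic energy at ωB97M-V/def2-TZVP//B3LYP-D3(BJ)/def2-SVP in the gas phase, unless something else is named, and a barrier is counted from the separated molecules. The calculation finds a 6.8 kcal/mol barrier in electronic energy above the separated molecules at ωB97M-V/def2-TZVP//B3LYP-D3(BJ)/def2-SVP in the gas phase. The blind forecast of 12.0 kcal/mol for the barrier in electronic energy above the separated molecules at ωB97M-V/def2-TZVP//B3LYP-D3(BJ)/def2-SVP in the gas phase was 5.2 kcal/mol too high.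

Zero-point energy enters next, giving an 8.0 kcal/mol barrier in electronic energy with zero-point energy above the separated molecules at ωB97M-V/def2-TZVP//B3LYP-D3(BJ)/def2-SVP in the gas phase. Enthalpy comes after it, with a 7.4 kcal/mol barrier in enthalpy above the separated molecules at ωB97M-V/def2-TZVP//B3LYP-D3(BJ)/def2-SVP in the gas phase. The free energy of activation is the difference in Gibbs free energy between the saddle point and the separated molecules at a given temperature and standard state, the quantity that rate theory connects to a rate constant. Going from electronic energy to free energy (harmonic, 1 atm) at B3LYP-D3(BJ)/def2-SVP in the gas phase raises the barrier, counted from the separated molecules, by 15.7 kcal/mol. The harmonic treatment places the step at a 22.6 kcal/mol barrier in free energy (harmonic, 1 atm) above the separated molecules at ωB97M-V/def2-TZVP//B3LYP-D3(BJ)/def2-SVP in the gas phase. The treatment of low modes then yields a 22.5 kcal/mol barrier in free energy (low modes after Grimme, 1 atm) above the separated molecules at ωB97M-V/def2-TZVP//B3LYP-D3(BJ)/def2-SVP in the gas phase. The last choice is the standard state, which gives a 20.7 kcal/mol barrier in free energy (harmonic, 1 M) above the separated molecules at ωB97M-V/def2-TZVP//B3LYP-D3(BJ)/def2-SVP in the gas phase. Applied with the low-mode treatment, that standard state gives a 20.6 kcal/mol barrier in free energy (low modes after Grimme, 1 M) above the separated molecules at ωB97M-V/def2-TZVP//B3LYP-D3(BJ)/def2-SVP in the gas phase.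

There remains the question of where the step leads. The path ends at a reaction energy of -41.0 kcal/mol in electronic energy between the minima at the two ends of the path at ωB97M-V/def2-TZVP//B3LYP-D3(BJ)/def2-SVP in the gas phase. A second figure is a reaction energy of -34.7 kcal/mol in electronic energy between the minima at the two ends of the path at B3LYP-D3(BJ)/def2-SVP in the gas phase. The relaxed partners show a reaction energy of -47.6 kcal/mol in electronic energy between the separate, relaxed molecules of the two sides at ωB97M-V/def2-TZVP//B3LYP-D3(BJ)/def2-SVP in the gas phase. The blind forecast of -31.0 kcal/mol for the reaction energy in electronic energy between the separate, relaxed molecules of the two sides at ωB97M-V/def2-TZVP//B3LYP-D3(BJ)/def2-SVP in the gas phase was 16.6 kcal/mol too high.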